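The azide `[N-:2]=[N+:4]=[N:1]c1cccc(Cl)c1` carries a meta-chlorophenyl ring on N1, while N2 is its bare terminal nitrogen and N4 lies between them. The alkyne `C[C:6]#[C:8]Br` has a methyl group on C6 and a bromine atom on C8. In the product `C[c:6]1[c:8](Br)[n:2][n:4][n:1]1-c1cccc(Cl)c1` a five-membered ring has closed. N1-C6 forms and N2-C8 forms, so the methyl group ends up next to the nitrogen that bears the aryl ring, and the bromine next to the bare nitrogen.

How high would one guess the climb to be from the structures alone? The forecaster reasoned that neither partner is strongly activated. It reasoned that bromine on C8 should help the terminal nitrogen a little. The forecaster thought that bending the linear azide and the linear alkyne toward the ring would be the main cost. For the reaction energy, the forecaster argued that two pi bonds should be traded for two sigma bonds, and it expected the instability of the azide to be released.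

Before any value, the convention: the level is ωB97M-V/def2-TZVP//B3LYP-D3(BJ)/def2-SVP in the gas phase and the energies are given in electronic energy, unless something else is named; a barrier is counted from the separated molecules. For this saddle point the calculation finds a barrier in electronic energy above the separated molecules at ωB97M-V/def2-TZVP//B3LYP-D3(BJ)/def2-SVP in the gas phase that comes to 21.6 kcal/mol. On the height of the climb, the blind forecast of 25.0 kcal/mol for the barrier in electronic energy above the separated molecules at ωB97M-V/def2-TZVP//B3LYP-D3(BJ)/def2-SVP in the gas phase was 3.4 kcal/mol too high.

What lies on the far side? The closed ring stands at a reaction energy of -73.9 kcal/mol in electronic energy between the separate, relaxed molecules of the two sides at ωB97M-V/def2-TZVP//B3LYP-D3(BJ)/def2-SVP in the gas phase. The blind forecast of -60.0 kcal/mol for the reaction energy in electronic energy between the separate, relaxed molecules of the two sides at ωB97M-V/def2-TZVP//B3LYP-D3(BJ)/def2-SVP in the gas phase was 13.9 kcal/mol too high.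

What does the kind of energy do to the same saddle point? Zero-point energy is the vibrational energy that a molecule keeps even in its lowest vibrational state. With it included, the computed value is a barrier in electronic energy with zero-point energy above the separated molecules at ωB97M-V/def2-TZVP//B3LYP-D3(BJ)/def2-SVP in the gas phase that comes to 22.2 kcal/mol. The next kind is enthalpy, with a barrier in enthalpy above the separated molecules at ωB97M-V/def2-TZVP//B3LYP-D3(BJ)/def2-SVP in the gas phase that comes to 21.8 kcal/mol. Then comes free energy, where the calculation gives a barrier in free energy (harmonic, 1 atm) above the separated molecules at ωB97M-V/def2-TZVP//B3LYP-D3(BJ)/def2-SVP in the gas phase that comes to 33.5 kcal/mol. Treating the low modes after Grimme leads to a barrier in free energy (low modes after Grimme, 1 atm) above the separated molecules at ωB97M-V/def2-TZVP//B3LYP-D3(BJ)/def2-SVP in the gas phase that comes to 34.7 kcal/mol. With the harmonic treatment kept and the standard state changed, one obtains a barrier in free energy (harmonic, 1 M) above the separated molecules at ωB97M-V/def2-TZVP//B3LYP-D3(BJ)/def2-SVP in the gas phase that comes to 31.7 kcal/mol.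

From where is the count taken? The two partners can form a complex ahead of the saddle point, and that complex is a second possible zero. Counted from there, the same saddle point has a barrier in electronic energy above the complex of the two partners at ωB97M-V/def2-TZVP//B3LYP-D3(BJ)/def2-SVP in the gas phase that comes to 26.7 kcal/mol. In free energy this second zero yields a barrier in free energy (harmonic, 1 atm) above the complex of the two partners at ωB97M-V/def2-TZVP//B3LYP-D3(BJ)/def2-SVP in the gas phase that comes to 29.1 kcal/mol.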